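In the reactant `[H]/N=[C:6](/[CH2:7][CH:9]=O)[C:4](=C)C`, C6 is an imine carbon bearing an N-H group, and it carries two carbon neighbours: C4, the central carbon of an isopropenyl group with its methyl group and its methylene end, and C7, a methylene carbon whose other neighbour is C9, the carbon of an aldehyde group with its one hydrogen and its oxygen. The reaction as drawn is `[H]/N=[C:6](\[C:4](=C)C)[CH2:7][CH:9]=O>>N=[C:6]=[CH2:7].C=[C:4](C)[CH:9]=O`. The steps of one class all share one pattern of changing bonds between the same elements; in this step a carbon-carbon bond forms, two carbon-carbon bonds break and a carbon-carbon single bond becomes a double bond; the members are steps that start from one molecule, taken from two public data sets and computed anew. For the class it counts which bonds change and which of them share an atom, nothing else in the molecule; no member has more than 10 non-hydrogen atoms. The aldehyde carbon changes partners: C4-C9 forms and C7-C9 breaks. C6-C4 breaks as well, which parts the isopropenyl carbon from the imine carbon. C7-C6 rises to a double bond. The carbons C4, C6, C7 and C9 are the reacting atoms, and at the saddle point they form a ring of four atoms. The molecule comes apart into two products. One is `[CH2:7]=[C:6]=N`, a ketenimine, in which C6 now has two double bonds, to nitrogen and to C7. The other is `C=[C:4](C)[CH:9]=O`, an unsaturated aldehyde, in which C4 bears the aldehyde carbon C9 where it bore C6. The two barriers are taken from the minimum at the reactant end of the path; one level serves throughout, B3LYP-D3(BJ)/def2-SVP in the gas phase, for geometries and harmonic frequencies too; in this class one molecule passes through the saddle point. At absolute zero the vibrations still hold energy, the zero-point energy; its change up to the saddle point corrects the electronic barrier. This step's barrier: 81.8 kcal/mol in electronic energy, 78.2 kcal/mol with zero-point energy; the correction is -3.6 kcal/mol. Counted over 406 of the class's steps, the correction has a median of -2.8 kcal/mol; the middle four fifths reach from -3.8 kcal/mol to -2.0 kcal/mol; the step told here lies inside that range. A margin of 1.0 kcal/mol around the electronic barrier less 2.8 kcal/mol took in at least four in five of these steps: keep it for a further step. Applied here the rule yields 79.0 kcal/mol, the calculation 78.2 kcal/mol; that leaves 0.8 kcal/mol, which is inside the margin.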